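Exam question: for the step `N[CH2:9][CH2:3][NH:6][CH:1]=[C:4]=[O:8]>>N[CH2:9]/[C:4]([O-:8])=[CH:1]\[NH+:6]=[CH2:3]`, how far does the barrier differ from one level of theory to another on a single set of optimised structures?

Answer. C9-C4 forms and C3-C9 breaks, so the carbon C9, which carries the amino group, leaves C3 and ends up on C4, the middle atom of the chain C1, C4, O8. C3-N6 rises to a double bond and C4-O8 drops to a single bond. C1 stays bonded to N6 and to C4, and N6 keeps its hydrogen. C3 is left as a methylene end on N6. As drawn, the reactant carries no formal charges, while the product has a positive charge on N6 and a negative charge on O8. One bond forms and one bond breaks, each of them between two carbons.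

The saddle point of this step and the minima on both sides were optimised at B3LYP-D3(BJ)/def2-SVP in the gas phase. Every other level here is a single point on those geometries. What does going from the geometry's own level to B3LYP/def2-SVP do to the barrier? What does going to M06-2X/def2-TZVP do? How high is the barrier at each of the three levels? And what becomes of the reaction energy?

In what follows, energies are given in electronic energy at B3LYP-D3(BJ)/def2-SVP in the gas phase, unless something else is named, and a barrier is counted from the minimum at the reactant end of the path. The level that keeps the basis set comes first. In electronic energy in the gas phase, the change from B3LYP-D3(BJ)/def2-SVP to B3LYP/def2-SVP//B3LYP-D3(BJ)/def2-SVP raises the barrier, counted from the minimum at the reactant end of the path, by 1.5 kcal/mol. Next comes the level whose name differs in both of its parts. In electronic energy in the gas phase, the change from B3LYP-D3(BJ)/def2-SVP to M06-2X/def2-TZVP//B3LYP-D3(BJ)/def2-SVP raises the barrier, counted from the minimum at the reactant end of the path, by 4.8 kcal/mol.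

The barriers themselves stand in the same order, beginning with the level of the geometry. On the geometries optimised at B3LYP-D3(BJ)/def2-SVP, the saddle point's and those of the minima on both sides, the barrier in electronic energy above the minimum at the reactant end of the path in the gas phase comes to 49.7 kcal/mol at B3LYP-D3(BJ)/def2-SVP, 51.2 kcal/mol at B3LYP/def2-SVP and 54.5 kcal/mol at M06-2X/def2-TZVP.

The last question concerns the two ends of the path, the uncharged reactant and the product with its two formal charges. The calculation assigns the step a reaction energy in electronic energy between the minima at the two ends of the path at B3LYP-D3(BJ)/def2-SVP in the gas phase that comes to 3.0 kcal/mol. Next in the order stands a reaction energy in electronic energy between the minima at the two ends of the path at B3LYP/def2-SVP//B3LYP-D3(BJ)/def2-SVP in the gas phase that comes to 3.2 kcal/mol. The sequence closes with a reaction energy in electronic energy between the minima at the two ends of the path at M06-2X/def2-TZVP//B3LYP-D3(BJ)/def2-SVP in the gas phase that comes to 9.3 kcal/mol.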